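What stays the same in both reactions is the reacting core, and we start by drawing it for the trifluoroacetyl member: `CC[C:2](CC(=O)C(F)(F)F)([CH2:9]C)[S@:7](C)=[O:8]>>CC/[C:2](CC(=O)C(F)(F)F)=[CH:9]\C.C[S:7][OH:8]`. C2 carries two ethyl groups, S7 and a side-chain methylene. S7 carries a methyl group and O8. C9 is the inner carbon of one ethyl group, and H9 sits on it. Reading across the arrow, H9-O8 forms, H9-C9 breaks, C2-S7 breaks, S7-O8 drops to a single bond, and C9-C2 rises to a double bond. The sulfur fragment leaves as `CSO`.

The one change is on the side-chain methylene. In the trifluoroacetyl member it bears the trifluoroacetyl group, and in the trifluoromethyl member, `CC[C:2]([CH2:9]C)(CC(F)(F)F)[S@:7](C)=[O:8]`, it bears the trifluoromethyl group. That group is joined to no reacting atom, and the methylene stands between it and C2. Everything else on the board is shared. What does this change do to the barrier? And what does it do to the transition state, bond by bond?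

Let us fix our convention for energies: unless something else is named, an energy here is an electronic energy at ωB97M-V/def2-TZVP on geometries from B3LYP-D3(BJ)/def2-SVP in the gas phase and a barrier is counted from the reactant at its lowest located minimum. In the calculation, from the trifluoromethyl member to the trifluoroacetyl member the barrier in electronic energy above the reactant at its lowest located minimum at ωB97M-V/def2-TZVP//B3LYP-D3(BJ)/def2-SVP in the gas phase goes up by 3.6 kcal/mol, from 32.2 kcal/mol to 35.8 kcal/mol.

Now we look at the two transition states, one bond at a time. By bond order is meant the Wiberg bond order in the IAO basis, at B3LYP-D3(BJ)/def2-SVP. The side-chain methylene is joined to C2. How far has C2-S7 come in each member? Setting the two structures side by side, we find that the two members are about the same in the mean share of their change in bond order that the three forming and breaking bonds have made, the share of its change in bond order that H9-O8 has made, the share of its change in bond order that H9-C9 has made, the share of its change in bond order that C2-S7 has made and the synchronicity, all at the transition state.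

Then we take the pair of bonds at H9. Within each member, which of H9-C9 and H9-O8 has come further? The computed structures answer for each in turn: at the transition state of the trifluoromethyl member, H9-C9 and H9-O8 are about equally far along, and H9-C9 and H9-O8 are about equally far along at the transition state of the trifluoroacetyl member.

Where does each saddle point stand along its path? We read that the transition state is central in both members.

Next we go to the end of the step, where the trifluoroacetyl member gives `C/C=C(\CC)CC(=O)C(F)(F)F` beside the sulfur fragment. For the two ends of the path, the calculation has it that the reaction energy in electronic energy between the separate, relaxed molecules of the two sides at ωB97M-V/def2-TZVP//B3LYP-D3(BJ)/def2-SVP in the gas phase for the trifluoroacetyl member, 16.9 kcal/mol, is higher than that for the trifluoromethyl member, 13.1 kcal/mol.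

One more comparison of the two barriers goes on the board: the barrier in electronic energy above the reactant at its lowest located minimum at B3LYP-D3(BJ)/def2-SVP in the gas phase for the trifluoromethyl member, 21.0 kcal/mol, is lower than that for the trifluoroacetyl member, 23.3 kcal/mol.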